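`FC(F)(F)c1cccc([N:4]=[N+:5]=[N-:1])c1.C[C:3]#[C:7]Br>>C[c:3]1[n:1][n:5][n:4](-c2cccc(C(F)(F)F)c2)[c:7]1Br`

`CC(C)(C)[N:4]=[N+:5]=[N-:1].C[C:3]#[C:7]Br>>CC(C)(C)[n:4]1[n:5][n:1][c:3](C)[c:7]1Br`

Each of the two reactions drawn here, read from left to right, is a 1,3-dipolar cycloaddition of an azide to an alkyne.

Both reactions use the same alkyne: a small molecule with a methyl group on C3, a bromine on C7, and a triple bond between C3 and C7. Both azides also have the same chain of three nitrogens. N4 carries the organic group, N5 stands in the middle with a formal plus charge, and N1 is the free end with a formal minus charge.

In each reaction two new bonds form, N4-C7 and N1-C3. The substituted end of the azide joins the carbon that carries bromine, and the free end joins the carbon that carries methyl. No bond breaks as drawn.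

The one group that is changed sits on N4, an atom that gains a bond in the reaction. In the 3-(trifluoromethyl)phenyl member, N4 is joined to a carbon of a benzene ring, and the trifluoromethyl group stands meta to that carbon, further off from the reacting atoms. In the tert-butyl member, N4 is joined to a carbon that bears three methyl groups.

Each product is a triazole, a ring of five atoms running N4, N5, N1, C3, C7. N4 keeps its group, the neighbouring C7 keeps the bromine, and C3, next to N1, keeps the methyl group.

No lower barrier is named where the two lie within 1.0 kcal/mol; electronic energy and the gas phase apply to every barrier here; the energies at both levels rest on the geometries optimised at B3LYP-D3(BJ)/def2-SVP; for either member a barrier is the height above the separated molecules.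

At B3LYP-D3(BJ)/def2-SVP the calculation gives 15.3 kcal/mol for the 3-(trifluoromethyl)phenyl member and 16.3 kcal/mol for the tert-butyl member; at 1.0 kcal/mol apart the two are too close to call.

For the 3-(trifluoromethyl)phenyl member the barrier at B3LYP-D3(BJ)/def2-TZVP is 18.4 kcal/mol, for the tert-butyl member it is 20.0 kcal/mol: the two lie 1.6 kcal/mol apart, and the 3-(trifluoromethyl)phenyl member has the lower barrier.

The 3-(trifluoromethyl)phenyl member's barrier moves by +3.1 kcal/mol from B3LYP-D3(BJ)/def2-SVP to B3LYP-D3(BJ)/def2-TZVP, the tert-butyl member's by +3.7 kcal/mol: the gap (the tert-butyl member's barrier less the 3-(trifluoromethyl)phenyl member's) goes from +1.0 kcal/mol to +1.6 kcal/mol and so moves by 0.6 kcal/mol.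

For the 420 pairs counted in this class, which 327 reactions make up, the sizes of the moves have these medians: 3.9 kcal/mol for a barrier, 0.3 kcal/mol for a gap; for eight of ten gaps the move is 0.7 kcal/mol or less; of the 226 pairs whose gap is called at B3LYP-D3(BJ)/def2-SVP, the order at B3LYP-D3(BJ)/def2-TZVP is the same in 183, the reverse in 1 and too close to call in 42; this pair is among those counted.

With a further pair of the class in view, what the gap is at B3LYP-D3(BJ)/def2-SVP serves as the estimate at B3LYP-D3(BJ)/def2-TZVP, and eight of ten stay within 0.7 kcal/mol of that; the barriers themselves move at least twice as far: 3.9 kcal/mol in the median against 0.3 kcal/mol; these numbers are on the change of level alone, not on how true either level is.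

This pair's own move of the gap, 0.6 kcal/mol, lies within the 0.7 kcal/mol that covers eight cases of ten; at B3LYP-D3(BJ)/def2-SVP the two are too close to call; at B3LYP-D3(BJ)/def2-TZVP the 3-(trifluoromethyl)phenyl member has the lower barrier.

How often such an estimate holds was counted on some computed cases of the class; for further cases it may hold less often.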